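Look at two drawings with me: `N[C:1](O)=[O:9].C[CH:10]=[CH2:12]>>C[CH:10]1[O:9][C:1](N)(O)[CH2:12]1` is the first reaction, and `C=C1C[N:3]=[N:7]1.[OH2:4]>>C=C1C[N:3]([OH:4])[NH:7]1` is the second reaction. You will work through each one from the structures, and for now you need nothing beyond what is drawn.

What goes in on the left of the first drawing? You have `N[C:1](=[O:9])O`, a lone carbon that carries an amino group, a hydroxyl group and a doubly bonded oxygen, and you have `[CH2:12]=[CH:10]C`, propene, a three-carbon alkene with a methyl group on one end of its double bond. Now give the atoms their labels. The carbon with the amino group is C1, and its doubly bonded oxygen is O9. In propene, C10 is the alkene carbon that bears the methyl group, and C12 is the methylene end.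

Four bonds change. C12-C1 forms, joining the methylene end to the carbon with the amino group. C10-O9 forms, joining the carbonyl oxygen to the carbon with the methyl group. C10-C12 drops to a single bond, and C1-O9 drops to a single bond. Each of those pairs of atoms stays bonded in the product.

Walk round the product, `C[CH:10]1[O:9][C:1](N)(O)[CH2:12]1`, and you meet O9, C1, C12, C10 and then O9 again: a four-membered ring of one oxygen and three carbons. C1 now has four neighbours: the amino nitrogen, the hydroxyl oxygen, O9 and C12. The amino and hydroxyl groups stay untouched on C1, and the methyl group stays on C10. Trace the hydrogens and you find every one of them on the atom that bore it at the start. The carbonyl group and the alkene are gone at the end, and a ring stands in their place. At the transition state the reacting atoms form a ring of four atoms.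

All barriers here stand at ωB97M-V/def2-TZVP on geometries from B3LYP-D3(BJ)/def2-SVP in the gas phase; each barrier is counted from the separated molecules. A frequency calculation at B3LYP-D3(BJ)/def2-SVP gives the zero-point and thermal terms; the temperature is 298.15 K. From electronic energy to free energy, the first reaction's barrier in kcal/mol reads 61.5 (electronic energy), 62.1 (zero-point energy added), 61.2 (enthalpy), 74.4 (free energy, harmonic, 1 atm), 72.8 (free energy, low modes after Grimme, 1 M).

And the second drawing? Its left side shows `C=C1C[N:3]=[N:7]1` and `[OH2:4]`, which is water. The ring molecule is a four-membered ring of two carbons and two nitrogens. The nitrogens, N3 and N7, are neighbours joined by a double bond. N3 is bonded to the ring methylene, and N7 is bonded to the ring carbon that carries an exocyclic methylene group. O4 of the water molecule carries H4 and one further hydrogen.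

Four bonds change here too. N7-H4 forms and N3-O4 forms, while O4-H4 breaks and N3-N7 drops to a single bond. H4 has moved from O4 to N7, and O4 now sits on N3 with its remaining hydrogen, as a hydroxyl group. The product, `C=C1C[N:3]([OH:4])[NH:7]1`, keeps the four-membered ring and the exocyclic methylene group. N3 now has three neighbours: the ring methylene carbon, N7 and O4. N7 has three as well: N3, the ring carbon and the former H4. What stands at the end that was absent at the start is a hydroxyl group on N3 and a hydrogen on N7. At the transition state N3, N7, H4 and O4 form a ring of four atoms.

For the second reaction, in kcal/mol: 60.9 in electronic energy, 60.5 with zero-point energy, 59.3 as an enthalpy, 69.9 as a free energy (harmonic, 1 atm), 68.1 as a free energy (low modes after Grimme, 1 M).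

Moving the standard state from 1 atm to 1 M lowers both free-energy barriers by 1.9 kcal/mol at 298.15 K (RT ln 24.46): in each reaction two molecules become one saddle point. Apart from the standard state, the last step moves the first reaction's barrier by about +0.4 and the second's by about +0.1 kcal/mol: the low modes' treatment after Grimme.

Now read the two drawings afresh, next to each other. In both, every atom on the left reappears on the right, and both products contain a four-membered ring. In the first reaction that ring is new; in the second reaction the ring is there from the start, and the atoms of water add across its pair of nitrogens. In the first reaction the changing bonds join carbon to carbon and carbon to oxygen. In the second reaction they join nitrogen to nitrogen, nitrogen to oxygen, nitrogen to hydrogen and oxygen to hydrogen. The groups around them are unlike as well: amino, hydroxyl and methyl groups in one drawing, a ring methylene and an exocyclic methylene in the other. You will find plenty more that separates the two structures.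

With both drawings on the board, in the second reaction a hydrogen is among the atoms whose bonds form or break, in the first reaction none is; both start from two molecules and end as one; the two are paired because their electronic barriers lie within 5.0 kcal/mol, their heavy atoms within three, they share no molecule and are not of one class. The two barriers, within 1.0 kcal/mol of each other in electronic energy, lie 4.7 kcal/mol apart in free energy (low modes after Grimme, 1 M), the first reaction's the higher. Step by step, the first reaction's barrier less the second's changes by +1.0 with zero-point energy, by +0.3 on the way to enthalpy, by +2.6 on the way to free energy and by +0.2 kcal/mol in the last step: together +4.1 kcal/mol, from +0.6 kcal/mol in electronic energy to +4.7 kcal/mol in free energy (low modes after Grimme, 1 M); a plus raises the first reaction's barrier against the second's. No other step moves the gap as far as the step to free energy does; in 42 of every 100 pairs of this kind (a hydrogen at the changing bonds in one reaction alone; both from two molecules to one) chosen as this one is, computed alike, in which one step leads at all, the same step leads. From enthalpy to free energy (harmonic, 1 atm) the first reaction's barrier shifts by +13.2 and the second reaction's by +10.6 kcal/mol; 2.6 kcal/mol lies between the two steps, and the higher one is the first reaction's. The first reaction's step from enthalpy to free energy (harmonic, 1 atm), +13.2 kcal/mol, by its parts: +10.6 from translation, +5.5 from rotation, -2.9 kcal/mol from vibrations. The second reaction's step from enthalpy to free energy (harmonic, 1 atm), +10.6 kcal/mol, by its parts: +10.1 from translation, +2.6 from rotation, -2.1 kcal/mol from vibrations. The gap between the two steps comes from the motion of whole molecules (translation and rotation), 3.4 kcal/mol; 0.8 kcal/mol of it is taken back by the vibrations; in 82 of 100 pairs of this kind in which this step leads the larger of the two differences comes from the motion of whole molecules. The zero-point step is the lower where a hydrogen is among the atoms whose bonds form or break, as in 67 of 100 pairs of this kind; here every pair of the kind is counted, whichever step leads, and only the two zero-point steps are compared.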